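`Oc1c(c[c:8]c(c1/N=N/c1ccc(c2ccccc12)S(O)(=O)=O)OC[CH:7]=[CH2:9])/N=N/c1ccc(S(O)(=O)=O)c2c1cccc2`

Let us write the step on the board and keep our eyes on two bonds, C9-C8 and C9-C7: `Oc1c(c[c:8]c(c1/N=N/c1ccc(c2ccccc12)S(O)(=O)=O)OC[CH:7]=[CH2:9])/N=N/c1ccc(S(O)(=O)=O)c2c1cccc2>>c1cc(c2ccccc2c1/N=N/c1c[c:8]2[CH2:9][CH:7]COc2c(/N=N/c2c3c(cccc3)c(cc2)S(O)(=O)=O)c1O)S(=O)(=O)O`. C9-C8 is the new bond. C9-C7 becomes single. No bond breaks in the structures as drawn. The change drawn is a closure of a six-membered ring by an aryl radical onto an allyl group.

Which groups sit on or next to the reacting atoms? In the reactant, C8 is a carbon of the central benzene ring and carries the unpaired electron. One of its ring neighbours bears a hydrogen, and the other bears the oxygen of the allyloxy group. The next ring carbon bears an azo group that links to a naphthalene ring with a sulfonic acid group. C7 is the inner alkene carbon, joined to the methylene on oxygen, and C9 is the terminal methylene. In the product, C7 carries the unpaired electron, and C9 is a methylene joined to both C7 and C8.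

How far apart are C9 and C8 at the saddle, and how long is C9-C7 there? The computed structure shows C9-C8 of length 2.33 Å in the transition state, beside C9-C7 measuring 1.35 Å in the transition structure. What do we put next to that for the alkene bond? Against it stands C9-C7 at 1.32 Å at the start of the path. On the other side of the saddle point, we write C9-C8 at 1.51 Å at the product end and C9-C7 at 1.48 Å at the product end.

Now we turn to the energies. For these, gas-phase free energy (low modes after Grimme, 298 K, 1 atm) is meant, measured from the starting minimum. Both geometries and energies come from OrbMol v2 (a neural network potential). How high is the climb to the saddle point? The computation gives a barrier that comes to 6.6 kcal/mol. And where does the step come out? The step carries a reaction energy that comes to -37.1 kcal/mol from start to end of the path. The path started from a single initial conformer. The potential stands in for ωB97M-V with def2-TZVPD.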